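What sits on the reacting atoms of `O=[C:4]1[CH2:9][C@@:6](c2ccccc2)(c2ccc(F)cc2)[O:1]1>>O=[C:4]=[O:1].Fc1ccc([C:6](c2ccccc2)=[CH2:9])cc1`? C6 carries a phenyl and a para-fluorophenyl group and is bonded to O1 and C9. C9 is a methylene, joined to C4. C4 bears the carbonyl oxygen and is bonded to O1, and the drawn ring has four members. As drawn, from left to right, this step is a loss of carbon dioxide from a beta-lactone ([2+2] cycloreversion to an alkene). Which bonds have to change? C9-C4 breaks and C6-O1 breaks, while C9-C6 rises to a double bond and O1-C4 rises to a double bond.

What can be foreseen from the structures alone? One would expect positive charge to build on C6 as C6-O1 breaks, with the two aryl rings stabilizing it. The forecaster mistakenly pictured a charge at C9 passing into the departing carbon dioxide; breaking C6-O1 puts the negative charge on O1, and the C9-C4 electrons go to form the alkene. The forecaster reasoned that such a polarized path should be easier than the one open to an unsubstituted beta-lactone. And the energy of the whole step? The forecaster reasoned that loss of the four-membered ring and formation of carbon dioxide should both favour fragmentation. It expected further help from a double bond conjugated with both aryl rings. The forecaster concluded that the step should release energy even on electronic energy alone.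

A sceptic asks first how the height is to be counted. The level is ωB97M-V/def2-TZVP//B3LYP-D3(BJ)/def2-SVP in the gas phase and the energies are given in electronic energy, unless something else is named; a barrier is counted from the reactant at its lowest located minimum. How high is the saddle point, then? The calculation finds a barrier of 34.0 kcal/mol in electronic energy above the reactant at its lowest located minimum at ωB97M-V/def2-TZVP//B3LYP-D3(BJ)/def2-SVP in the gas phase. The blind forecast of 24.0 kcal/mol for the barrier in electronic energy above the reactant at its lowest located minimum at ωB97M-V/def2-TZVP//B3LYP-D3(BJ)/def2-SVP in the gas phase was 10.0 kcal/mol too low.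

Is that the only figure worth quoting? Zero-point energy is the vibrational energy that a molecule keeps even at its lowest level. Including it brings a barrier of 32.1 kcal/mol in electronic energy with zero-point energy above the reactant at its lowest located minimum at ωB97M-V/def2-TZVP//B3LYP-D3(BJ)/def2-SVP in the gas phase. What does enthalpy say? The answer is a barrier of 32.3 kcal/mol in enthalpy above the reactant at its lowest located minimum at ωB97M-V/def2-TZVP//B3LYP-D3(BJ)/def2-SVP in the gas phase. And free energy? The harmonic treatment yields a barrier of 32.2 kcal/mol in free energy (harmonic, 1 atm) above the reactant at its lowest located minimum at ωB97M-V/def2-TZVP//B3LYP-D3(BJ)/def2-SVP in the gas phase. Do the low modes matter? Their treatment after Grimme yields a barrier of 32.0 kcal/mol in free energy (low modes after Grimme, 1 atm) above the reactant at its lowest located minimum at ωB97M-V/def2-TZVP//B3LYP-D3(BJ)/def2-SVP in the gas phase. Does the standard state matter? The two free energies then stand at a barrier of 32.2 kcal/mol in free energy (harmonic, 1 M) above the reactant at its lowest located minimum at ωB97M-V/def2-TZVP//B3LYP-D3(BJ)/def2-SVP in the gas phase and a barrier of 32.0 kcal/mol in free energy (low modes after Grimme, 1 M) above the reactant at its lowest located minimum at ωB97M-V/def2-TZVP//B3LYP-D3(BJ)/def2-SVP in the gas phase.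

Where does the step lead, and between which ends is that to be counted? The first answer is a reaction energy in electronic energy between the minima at the two ends of the path at B3LYP-D3(BJ)/def2-SVP in the gas phase that comes to -17.7 kcal/mol. A second answer is a reaction energy in electronic energy between the minima at the two ends of the path at ωB97M-V/def2-TZVP//B3LYP-D3(BJ)/def2-SVP in the gas phase that comes to -14.6 kcal/mol. A third answer is a reaction energy in electronic energy between the separate, relaxed molecules of the two sides at ωB97M-V/def2-TZVP//B3LYP-D3(BJ)/def2-SVP in the gas phase that comes to -10.7 kcal/mol. The blind forecast of -15.0 kcal/mol for the reaction energy in electronic energy between the separate, relaxed molecules of the two sides at ωB97M-V/def2-TZVP//B3LYP-D3(BJ)/def2-SVP in the gas phase was 4.3 kcal/mol too low.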